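`COC/[CH:2]=[S+:8]/[O-:3].C[C:5]#[C:1]Br`

Let us begin with what is drawn on the board. One partner is `COC/[CH:2]=[S+:8]/[O-:3]` in both members: C2 carries a methoxymethyl group and is double-bonded to S8, and S8 carries O3. The other partner is an alkyne with a methyl group on C5. The group on C1 is the one thing we change: a bromine atom in `C[C:5]#[C:1]Br`, a 3-furyl ring in `C[C:5]#[C:1]c1ccoc1`. Two bonds form, C2-C5 and O3-C1, and the reacting atoms close a ring of five atoms. The varied group therefore sits directly on an atom that gains a bond.

The forecaster reasoned that the 3-furyl ring would conjugate with the triple bond and would spread whatever charge or odd-electron character might gather at C1 during ring closure. It reasoned that this conjugation would survive into the product with no penalty on the way. The forecaster judged bromine to be a much weaker conjugating partner, and it thought the lone pairs of bromine would repel the incoming O3. The forecaster expected the 3-furyl member to reach its transition state more easily, and it guessed a definite size for the gap.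

Barriers are counted from the separated molecules; unless something else is named they are given in electronic energy, in the gas phase, at ωB97M-V/def2-TZVP//B3LYP-D3(BJ)/def2-SVP. As to the ordering of the two members, the blind forecast that the 3-furyl member would have the lower barrier holds: the barrier in electronic energy above the separated molecules at ωB97M-V/def2-TZVP//B3LYP-D3(BJ)/def2-SVP in the gas phase for the 3-furyl member, 23.3 kcal/mol, is lower than that for the bromo member, 25.7 kcal/mol. The blind forecast of 2.0 kcal/mol for the gap by which the 3-furyl member would lie below the other, both barriers taken in electronic energy above the separated molecules at ωB97M-V/def2-TZVP//B3LYP-D3(BJ)/def2-SVP in the gas phase, came out 0.4 kcal/mol too small, which counts as a hit. For the pair, the barrier in electronic energy above the separated molecules at ωB97M-V/def2-TZVP//B3LYP-D3(BJ)/def2-SVP in the gas phase of the 3-furyl member lies 2.4 kcal/mol below that of the bromo member.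

Now we go to the board with the two transition states, and we fix a convention for what we read there: bond orders are Wiberg bond orders in the IAO basis and charges are IAO charges, at B3LYP-D3(BJ)/def2-SVP. The varied group stands on C1, and O3-C1 is the new bond at that carbon. We ask about that bond, and also about the two carbons of the other new bond. The two members are about the same in the share of its change in bond order that O3-C1 has made, the charge on C2 and the charge on C5, all at the transition state. We turn to C2-C5 itself, where the calculation has the share of its change in bond order that C2-C5 has made at the transition state of the bromo member, 31%, is smaller than that at the transition state of the 3-furyl member, 38%. Now the two atoms of the carbon-oxygen bond: the charge on O3 at the transition state of the 3-furyl member, -0.74 e, is more negative than that at the transition state of the bromo member, -0.71 e. On the carbon that carries the varied group, the charge on C1 at the transition state of the 3-furyl member, 0.02 e, is more positive than that at the transition state of the bromo member, -0.13 e. For the place of these saddle points on the path, the transition state is early in both members.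

Then we look at where the step ends: the reaction energy in electronic energy between the separate, relaxed molecules of the two sides at ωB97M-V/def2-TZVP//B3LYP-D3(BJ)/def2-SVP in the gas phase for the 3-furyl member, -50.5 kcal/mol, is higher than that for the bromo member, -56.2 kcal/mol. We finish by writing the two barriers up once more: the barrier in electronic energy above the separated molecules at B3LYP-D3(BJ)/def2-SVP in the gas phase for the bromo member, 14.2 kcal/mol, is higher than that for the 3-furyl member, 12.0 kcal/mol.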